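A: Read the groups off the drawing: `O(Cc1ccccc1)c1ccc(cc1)CN([C:5](=[O:4])[O:8][C:2](C)(C)[CH3:3])[C@H](C(=O)N)c1ccccc1>>C[C:2](=[CH2:3])C.c1(CN([C:5](=[O:8])[OH:4])[C@H](C(N)=O)c2ccccc2)ccc(cc1)OCc1ccccc1`. C2 bears O8, the methyl carbon C3 and two other methyl groups. H3 sits on C3. O8 is bonded to the carbonyl carbon C5, which also bears the carbonyl oxygen O4 and a nitrogen.

B: What hangs on that nitrogen?

A: A benzyl group with a benzyloxy substituent on its ring, and a carbon bearing a phenyl ring and an amide group. None of these atoms carries a label.

B: Then name the change.

A: The drawing shows a loss of isobutene from a tert-butyl carbamate.

B: Which bonds does the drawing demand?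

A: O4-H3 forms. C2-O8 breaks, and C3-H3 breaks. C5-O4 falls to a single bond, O8-C5 becomes a double bond, and C2-C3 becomes a double bond.

B: Which oxygen takes up H3?

A: O4, the carbonyl oxygen on the left. O8 is the oxygen bonded to C2 on the left, and on the right it is the doubly bonded oxygen on C5.

B: How long are the bonds that carry H3 and O8 at the transition state, and how do they compare with the two sides?

A: The calculation gives C2-O8 measuring 1.47 Å at the start of the path and C3-H3 at 1.09 Å at the path's reactant end. Next to those stand 1.40 Å for O4-H3 and 2.18 Å for C2-O8 and 1.26 Å for C3-H3 in the transition structure. For the bond that forms, the optimised structure shows an O4-H3 length of 0.98 Å at the product end of the path.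

B: And the bond orders? Where does each of those three bonds stand?

A: Throughout, the Wiberg bond orders come from GFN2-xTB. For the three bonds that form or break, the computation gives O4-H3 with a bond order of 0.29 at the transition state, C2-O8 with a bond order of 0.20 and C3-H3 with a bond order of 0.54.

B: And the three bonds drawn with a new order?

A: Those come out as C5-O4 with a bond order of 1.33, O8-C5 with a bond order of 1.38 and C2-C3 with a bond order of 1.36.

B: What is the barrier?

A: For the energies, gas-phase free energy (1 atm, 298 K, Grimme's treatment of low modes) is meant, measured from the minimum at the start of the path. The geometries and energies rest on OrbMol v2, which is a neural network potential. The potential was trained to match ωB97M-V in def2-TZVPD. A small network taught on like steps at the potential's target DFT level corrected the electronic energies. The step has a 34.7 kcal/mol barrier. The barrier rests on one starting conformer.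

B: And where do the two sides lie against each other?

A: For the step as drawn, the calculation returns a reaction energy that comes to 7.7 kcal/mol, from the first minimum to the last, with the products still together as one complex. A hydrogen bond that is not drawn joins a hydrogen on nitrogen to O8 at all three points. Thermal terms stem from the potential without the correction.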